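Read the groups on the reacting atoms straight off the drawing: `[CH:2]#[N+:4][NH-:5].CO/[CH:8]=[CH:9]/[N+](=O)[O-]>>CO[C@H:8]1[CH:2]=[N:4][NH:5][C@@H:9]1[N+](=O)[O-]`. As drawn, from left to right, this step is a 1,3-dipolar cycloaddition of a nitrile imine to an alkene. In `C#[N+][NH-]` the three reacting atoms stand in a row, and the substituents on them are as plain as they can be: C2 carries one hydrogen, N4 in the middle carries none, and N5 carries one hydrogen. C2 is joined to N4 by a triple bond and N4 to N5 by a single bond, with a formal plus charge on N4 and a formal minus charge on N5. The partner `CO/[CH:8]=[CH:9]/[N+](=O)[O-]` brings the two alkene carbons, C8 and C9, each with one hydrogen. C8 bears a methoxy group through its oxygen, and C9 bears a nitro group through its nitrogen. These two groups are drawn trans across the double bond. The nitro group has its own pair of formal charges, and it carries them unchanged into the product. The labels show which end meets which. C2-C8 forms, joining the carbon end of the row to the methoxy carbon. N5-C9 forms, joining the nitrogen end to the nitro carbon. C8-C9 drops to a single bond. C2-N4, triple in the starting molecule, is drawn double in the product, and the formal charges on N4 and N5 are gone. What is new in `CO[C@H:8]1[CH:2]=[N:4][NH:5][C@@H:9]1[N+](=O)[O-]` is a five-membered ring closed by those two bonds, with C8 and C9 now drawn as stereocentres. Barriers from the separated molecules, in electronic energy, in the gas phase, on geometries optimised at B3LYP-D3(BJ)/def2-SVP. This step's barrier reads 4.9 kcal/mol at B3LYP-D3(BJ)/def2-SVP and 7.6 kcal/mol at B3LYP-D3(BJ)/def2-TZVP, a move by +2.7 kcal/mol. In its class, 173 steps computed alike, the same change comes to +2.6 kcal/mol in the median and to between +2.1 kcal/mol and +3.9 kcal/mol in eight of ten: this step lies inside that span. For a next step of this class computed alike: add the class's median to the barrier at B3LYP-D3(BJ)/def2-SVP and allow for 1.3 kcal/mol: in eight of ten or more of these steps the sum lay that near the barrier at B3LYP-D3(BJ)/def2-TZVP. For this step the sum is 7.5 kcal/mol and the barrier at B3LYP-D3(BJ)/def2-TZVP 7.6 kcal/mol: 0.1 kcal/mol apart, within the allowance; taken as it is, the barrier at B3LYP-D3(BJ)/def2-SVP misses that at B3LYP-D3(BJ)/def2-TZVP by 2.7 kcal/mol; this step is itself among the 173 steps counted.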